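`O=[c:9]1[o:8][n:4][c:1](-[c:3]2ccc(Cc3ccccc3)nc2)[o:7]1`

In this drawing a pyridine ring sits on C1, joined through its carbon C3, and an oxygen sits on C9 by a double bond: `O=[c:9]1[o:8][n:4][c:1](-[c:3]2ccc(Cc3ccccc3)nc2)[o:7]1>>O=[C:9]=[O:8].c1ccc(Cc2cc[c:3]([N:4]=[C:1]=[O:7])cn2)cc1`. As drawn, from left to right, this step is a loss of carbon dioxide from a dioxazolone to an isocyanate (the Lossen type).

The five-membered ring of the reactant runs C9, O8, N4, C1, O7 and back to C9. C9 is the carbonyl carbon of that ring: it carries its double bond to an oxygen outside the ring and single bonds to O8 and O7. C1 carries a double bond to N4, a single bond to O7 and the pyridine at C3. N4 has no substituent: its two neighbours are O8 and C1. The pyridine therefore stands on C1, one atom away from N4.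

On the pyridine, C3 lies between two ring carbons that each carry a hydrogen, and one of these two stands next to the ring nitrogen. The benzyl group, a methylene carrying a phenyl ring, sits on the ring carbon across from C3. The ring nitrogen and the benzyl group have no bond that changes.

Three bonds break: C3-C1, N4-O8 and C9-O7. One bond forms: C3-N4. C1-O7 rises to a double bond, and O8-C9 rises to a double bond.

Carbon dioxide leaves, made of C9, O8 and the former carbonyl oxygen. In the isocyanate, N4 now bears the pyridine at C3, and C1 bears O7 by a double bond.

Gas phase, electronic energies, barriers from the reactant at its lowest located minimum; the geometries come from B3LYP-D3(BJ)/def2-SVP. Between B3LYP-D3(BJ)/def2-SVP and B3LYP-D3(BJ)/def2-TZVP this step's barrier moves by -4.4 kcal/mol: from 42.2 kcal/mol to 37.8 kcal/mol. That move has a median of -3.9 kcal/mol in its class (132 steps computed alike) and runs from -4.5 kcal/mol to -3.1 kcal/mol in eight of ten: this step lies inside that span. For a next step of this class computed alike: add the class's median to the barrier at B3LYP-D3(BJ)/def2-SVP and allow for 0.8 kcal/mol: so near the sum came to the barrier at B3LYP-D3(BJ)/def2-TZVP in eight of ten or more of these steps. For this step too the sum came within the allowance: 38.3 kcal/mol, 0.5 kcal/mol from its barrier at B3LYP-D3(BJ)/def2-TZVP. On the same geometries the more reliable ωB97M-V/def2-TZVP gives this step a barrier of 45.0 kcal/mol.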